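Notes to self on the nitrous oxide cycloaddition. The forecaster could see the drawn structures, the list of bonds that change, and the level and medium that were asked for. It could not see a single energy, length or bond order. The whole step reads `[N-:6]=[N+:5]=[O:4].CC[C:7](C(=O)OC)=[CH2:2]>>CC[C@@:7]1(C(=O)OC)[N:6]=[N:5][O:4][CH2:2]1`, and partner A is `[N-:6]=[N+:5]=[O:4]`, which bears O4, N5 and N6, and partner B is `[CH2:2]=[C:7](CC)C(=O)OC`, which bears C2 and C7. Read off the drawing: O4-C2 forms and N6-C7 forms, so a five-membered ring closes in the product `CC[C@:7]1(C(=O)OC)[CH2:2][O:4][N:5]=[N:6]1`. C7 carries the ethyl group and the ester group, and C2 is the methylene end of the alkene.

The reasoning, shortened. The forecaster reasoned that partner A is a reluctant reagent, that its linear frame would have to bend on the way to the saddle point, and that the ring being made would repay this only in part. It thought that the ester group would help by bringing down the empty orbital of the alkene, but that this help would only partly offset the cost of bending. From that it expected the barrier to be set mainly by the reluctance of partner A. On geometry, the forecaster argued that oxygen could get further in at the open methylene end, and that the ester group could take up whatever character would be left on the neighbouring carbon. It expected the approach of nitrogen to the fully substituted carbon to trail, so the nitrogen-carbon contact should be the longer of the two. On position, the forecaster judged that the heat released would be moderate, that both new bonds would still be stretched, and that the dipole would already be bent, which to the forecaster pointed to a central saddle point.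

Now the computed side, geometry to start with. The path has a single stage. At the saddle point the reacting atoms make a ring of five atoms, with the ester carbonyl group s-cis to the reacting C2-C7 double bond. The optimised structure has an O4-C2 distance of 1.98 Å at the transition state. For this contact, the forecast of 2.05 Å for O4-C2 is 0.07 Å longer than the calculated value and counts as a hit. The other new bond shows an N6-C7 distance of 2.07 Å. The forecast of 2.30 Å for N6-C7 is 0.23 Å longer than the calculated value.

How far along are the bonds? A convention I need for that: the charges are IAO charges and the bond orders are of Wiberg's kind, in the IAO basis, at B3LYP-D3(BJ)/def2-SVP. By that count O4-C2 has covered 43% of the way to its product bond order at the transition state, and N6-C7 has covered 42% of the way to its product bond order. On where the saddle point sits along the path, the blind forecast that the transition state would be central holds: the transition state is central.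

What does bending cost? Convention for energies: energies are given in electronic energy at ωB97M-V/def2-TZVP//B3LYP-D3(BJ)/def2-SVP in the gas phase, unless something else is named, and a barrier is counted from the complex of the two partners. Splitting the transition state into its two pieces, the electronic distortion energy of partner A at B3LYP-D3(BJ)/def2-SVP in the gas phase, 34.8 kcal/mol, is larger than that of partner B, 8.9 kcal/mol. Against that stands an electronic interaction energy of -20.4 kcal/mol between the two distorted partners at the transition state at B3LYP-D3(BJ)/def2-SVP in the gas phase. The end points of the path are separated by a reaction energy in electronic energy between the minima at the two ends of the path at ωB97M-V/def2-TZVP//B3LYP-D3(BJ)/def2-SVP in the gas phase that comes to -5.9 kcal/mol.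

Finally the climb itself. The calculation gives a 31.2 kcal/mol barrier in electronic energy above the complex of the two partners at ωB97M-V/def2-TZVP//B3LYP-D3(BJ)/def2-SVP in the gas phase. Set against this number, the blind forecast of 27.0 kcal/mol for the barrier in electronic energy above the complex of the two partners at ωB97M-V/def2-TZVP//B3LYP-D3(BJ)/def2-SVP in the gas phase lies 4.2 kcal/mol under the calculated value.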